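Draw the two reactions side by side and one group is different. The ketene `CC[C:6](C)=[C:4]=O` is common to both, with an ethyl and a methyl group on its end carbon C6 and the carbonyl carbon C4 next to it. The partner is an aldehyde: `CCC[CH:7]=[O:8]` in one member, `[O:8]=[CH:7]c1cc(F)cc(F)c1` in the other. Its carbon C7 carries a propyl chain in the first and a 3,5-difluorophenyl ring in the second, and O8 is the carbonyl oxygen on that carbon. C4 and C6 belong to the ketene, and their substituents do not vary. The new bonds are C6-C7 and C4-O8, so the varied group sits directly on an atom that gains a bond. Each product has a four-membered ring holding one oxygen.

From these structures the forecaster reasoned that a better acceptor at C7 would mean a lower barrier. The forecaster thought a propyl chain would push electron density toward C7 and offer no conjugation. That should leave the aliphatic aldehyde a poor partner, with no help from delocalization at the transition state. The forecaster expected the 3,5-difluorophenyl ring to do the opposite: its two fluorines should pull electron density from C7, and its pi system should spread out any charge that builds there. The forecaster concluded that the 3,5-difluorophenyl member would have the lower barrier by a noticeable margin.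

Unless something else is named, an energy here is an electronic energy at ωB97M-V/def2-TZVP on geometries from B3LYP-D3(BJ)/def2-SVP in the gas phase, and a barrier is counted from the separated molecules. On the order of the two members: the blind forecast that the 3,5-difluorophenyl member would have the lower barrier holds: the barrier in electronic energy above the separated molecules at ωB97M-V/def2-TZVP//B3LYP-D3(BJ)/def2-SVP in the gas phase for the propyl member, 26.2 kcal/mol, is higher than that for the 3,5-difluorophenyl member, 24.7 kcal/mol. As for the size of the gap, the blind forecast of 3.0 kcal/mol for the gap by which the 3,5-difluorophenyl member would lie below the other, both barriers taken in electronic energy above the separated molecules at ωB97M-V/def2-TZVP//B3LYP-D3(BJ)/def2-SVP in the gas phase, came out 1.5 kcal/mol too large, which counts as a hit. Stated for the one change made at C7, the barrier in electronic energy above the separated molecules at ωB97M-V/def2-TZVP//B3LYP-D3(BJ)/def2-SVP in the gas phase of the propyl member lies 1.5 kcal/mol above that of the 3,5-difluorophenyl member.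

Now the top of the climb in each member. The group stands on C7. The bonds to ask about are C6-C7, made at C7 itself, and then C4-O8, made at the aldehyde oxygen. By bond order is meant the Wiberg bond order in the IAO basis, by charge the IAO charge, at B3LYP-D3(BJ)/def2-SVP. The two members are about the same in the share of its change in bond order that C6-C7 has made, the share of its change in bond order that C4-O8 has made, the charge on C6 and the charge on C4, all at the transition state. The transition state is early in both members.

That leaves the two atoms of the aldehyde carbonyl. In the calculation, the aldehyde carbon shows a charge of 0.22 e on C7 at the transition state of the 3,5-difluorophenyl member, set beside a charge of 0.24 e on C7 at the transition state of the propyl member. For the oxygen bound to it, the charge on O8 at the transition state of the propyl member, -0.42 e, is more positive than that at the transition state of the 3,5-difluorophenyl member, -0.45 e.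

At the end of the step, with the ring closed, the reaction energy in electronic energy between the separate, relaxed molecules of the two sides at ωB97M-V/def2-TZVP//B3LYP-D3(BJ)/def2-SVP in the gas phase for the 3,5-difluorophenyl member, -34.7 kcal/mol, and that for the propyl member, -35.6 kcal/mol, are about the same. The method that produced the geometries gives a pair of barriers of its own: the barrier in electronic energy above the separated molecules at B3LYP-D3(BJ)/def2-SVP in the gas phase for the 3,5-difluorophenyl member, 20.0 kcal/mol, is lower than that for the propyl member, 22.3 kcal/mol.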